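`C/[N+:1]([O-:9])=[CH:5]/c1cccs1.FC[C:8]#[CH:4]`

One group separates the two reactions: the substituent on C5 is a 2-thienyl ring in one member and a vinyl group in the other. Everything else stays the same, from the methyl group on N1 and the oxygen O9 to the partner `[CH:4]#[C:8]CF`, a terminal alkyne that carries a fluoromethyl group on C8. The 2-thienyl member runs as `C/[N+:1]([O-:9])=[CH:5]/c1cccs1.FC[C:8]#[CH:4]>>C[N:1]1[O:9][C:8](CF)=[CH:4][C@H:5]1c1cccs1`, and the vinyl member runs as `C=C/[CH:5]=[N+:1](/C)[O-:9].FC[C:8]#[CH:4]>>C=C[C@H:5]1[N:1](C)[O:9][C:8](CF)=[CH:4]1`.

In both reactants C5 is doubly bonded to N1, which bears the formal positive charge, and O9 on N1 bears the formal negative charge. C4 and C8 are triply bonded in the alkyne and doubly bonded in the product. Two bonds form, C5-C4 and O9-C8, and a ring of five atoms closes through N1, O9, C8, C4 and C5. C5-N1 drops to a single bond. The varied group is attached directly to C5, an atom that takes a new bond. O9-C8, the other new bond, does not touch C5.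

What does the exchange of the group do to the barrier? Does it reach the new bond at C5 alone, or the one at O9 as well? And where does each reaction end?

What follows is electronic energy at ωB97M-V/def2-TZVP on geometries from B3LYP-D3(BJ)/def2-SVP in the gas phase, with each barrier counted from the complex of the two partners, wherever nothing else is named. For the barrier, going from the vinyl member to the 2-thienyl member raises the barrier in electronic energy above the complex of the two partners at ωB97M-V/def2-TZVP//B3LYP-D3(BJ)/def2-SVP in the gas phase by 2.4 kcal/mol, from 17.9 kcal/mol to 20.3 kcal/mol.

Now to the transition state of each member, where the reacting atoms form a ring of five. The charges are IAO charges and the bond orders are of Wiberg's kind, in the IAO basis, at B3LYP-D3(BJ)/def2-SVP. In the calculation, the transition state is early in both members.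

The group stands on C5. The next bond to ask about is C5-C4: how far has it come in each member, and what charge sits on C5 and on C4? Then comes O9-C8: how far has this bond come, and what charge sits on O9 and on C8? And how evenly do the two new bonds change? The two members are about the same in the mean share of their change in bond order that the two forming bonds have made, the charge on C5, the charge on O9, the charge on C4, the charge on C8 and the synchronicity, all at the transition state.

The step ends in the closed ring, where C5 holds four single bonds, to hydrogen, N1, C4 and the varied group. How do the two ends of the path compare? The reaction energy in electronic energy between the minima at the two ends of the path at ωB97M-V/def2-TZVP//B3LYP-D3(BJ)/def2-SVP in the gas phase for the vinyl member, -41.4 kcal/mol, is lower than that for the 2-thienyl member, -38.9 kcal/mol.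

A further pair of energies comes from the geometry optimisations themselves. One of the two structures comes to a barrier of 15.9 kcal/mol in electronic energy above the complex of the two partners at B3LYP-D3(BJ)/def2-SVP in the gas phase for the vinyl member. Beside it stands a barrier of 18.6 kcal/mol in electronic energy above the complex of the two partners at B3LYP-D3(BJ)/def2-SVP in the gas phase for the 2-thienyl member.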